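An acetyl group on one nitrogen, a methyl group on the other, a bare methylene at the carbon end, and a methoxy group and a methyl group on the alkene: these are what sit on the reacting atoms in `CC(=O)[N-:1][N+:8](C)=[CH2:4].CO/[CH:7]=[CH:6]/C>>CO[C@@H:7]1[CH2:4][N:8](C)[N:1](C(C)=O)[C@H:6]1C`. As drawn, from left to right, this step is a 1,3-dipolar cycloaddition of an azomethine imine to an alkene.

One molecule, `CC(=O)[N-:1][N+:8](C)=[CH2:4]`, offers a chain of three atoms: N1, N8 and C4. N1 carries the formal negative charge and the acetyl group, and has no hydrogen. N8 carries the formal positive charge and a methyl group, with a single bond to N1 and a double bond to C4. C4 is a methylene end with two hydrogens. The other molecule, `CO/[CH:7]=[CH:6]/C`, is an open-chain alkene with one hydrogen on each alkene carbon. C7 bears the methoxy group, attached through its oxygen, and C6 bears a methyl group; these two groups stand trans across the double bond between C7 and C6.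

Two bonds form between the molecules. C4-C7 joins the methylene end to the carbon with the methoxy group, and N1-C6 joins the nitrogen with the acetyl group to the carbon with the methyl group. C4-N8 drops to a single bond, and C7-C6 drops to a single bond. The product, `CO[C@@H:7]1[CH2:4][N:8](C)[N:1](C(C)=O)[C@H:6]1C`, is a five-membered ring of three carbons and two adjacent nitrogens, and it carries no formal charges. C7 and C6 are now ring carbons with defined configurations, each bearing one hydrogen and its original group, and C4 is a ring methylene.

The geometries come from B3LYP-D3(BJ)/def2-SVP; the barriers, electronic energies in the gas phase, count from the separated molecules. The path computed for this step runs through the endo saddle point. Endo and exo go by the alkene's methyl group here, and not by its ether group. 12.7 kcal/mol at B3LYP-D3(BJ)/def2-SVP, 17.3 kcal/mol at B3LYP-D3(BJ)/def2-TZVP: this step's barrier moves by +4.6 kcal/mol between the two. The class's own record, 95 steps computed alike: a median move of +4.2 kcal/mol, eight of ten from +3.5 kcal/mol to +5.0 kcal/mol: this step lies inside that span. The barrier at B3LYP-D3(BJ)/def2-SVP with the class's median added came within 0.8 kcal/mol of the barrier at B3LYP-D3(BJ)/def2-TZVP in eight of ten or more of these steps: allow for as much on a next step of the class. For this step too the sum came within the allowance: 16.9 kcal/mol, 0.4 kcal/mol from its barrier at B3LYP-D3(BJ)/def2-TZVP.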